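The forecaster had the drawn structures, the list of bonds that change, the level of theory and the medium, and it had no number of the calculation. The reactant is `O=[CH:9][C:5](=O)/[CH:4]=[CH:8]/O` and the product is `O=[CH:9][C@H:8](O)[CH:4]=[C:5]=O`. In the reactant the formyl carbon C9 is bonded to the ketone carbon C5, which is bonded to C4, and C4 is double-bonded to C8, the carbon that bears the hydroxyl group. In the product C9 is bonded to C8 and C5 is the central carbon of a ketene. Between the two pictures C5-C9 breaks and C9-C8 forms. C5-C4 rises to a double bond. C8-C4 drops to a single bond. The reacting atoms C9, C5, C4 and C8 form a ring of four atoms at the transition state.

The forecaster pictured a shift of the acyl group over the three-carbon unit, with the migrating carbon expected to bridge both termini at the saddle point. The forecaster reasoned that a carbon moved through a four-membered cyclic arrangement would be orbitally disfavoured. The forecaster argued that the migrating carbon has no lone pair that could support a bridged geometry. It thought that the empty orbital of the formyl carbonyl group would give some relief. From these reasons the forecaster expected a high barrier. The forecaster judged that giving up the conjugated reactant for a ketene and a separate hydroxy aldehyde should change the energy only slightly. The forecaster concluded that the transition state should be central. Both carbon-carbon contacts to C9 were expected to be stretched, and the forming one was expected to be slightly longer than the breaking one.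

The geometry of the saddle point comes next. The calculation gives C9-C8 at 2.19 Å and C5-C9 at 2.00 Å at the transition state. On what the electronic measures mean: charges are IAO charges and bond orders are Wiberg bond orders in the IAO basis, at B3LYP-D3(BJ)/def2-SVP on the data set's geometries. At the saddle point the calculation gives C9-C8 with a bond order of 0.33 at the transition state and C5-C9 with a bond order of 0.39. The two bonds of the three-carbon unit appear as C5-C4 with a bond order of 1.48 and C8-C4 with a bond order of 1.17. On how far each bond to C9 has come: C9-C8 stands at 34% of its change in bond order, and C5-C9 stands at 59% of its change in bond order. For the pair, on average the two forming and breaking bonds stand at 47% of their change in bond order.

The remaining question is how high the saddle point stands. On the convention: unless something else is named, an energy here is an electronic energy at B3LYP-D3/TZVP in the gas phase, and a barrier is counted from the reactant as the data set optimised it on its own. The energies are the RGD1 data set's own, at B3LYP-D3/TZVP; the set assigned the saddle point to this reaction with a trained classifier and reports no path followed from it at a DFT level; bond orders and charges are ours, at B3LYP-D3(BJ)/def2-SVP on the data set's geometries. The calculation gives a 62.9 kcal/mol barrier in electronic energy at B3LYP-D3/TZVP in the gas phase (above the reactant as the data set optimised it on its own). For the two sides it gives a reaction energy of 7.7 kcal/mol in electronic energy at B3LYP-D3/TZVP in the gas phase (between the molecules of the two sides, each as the data set optimised it on its own). At this level the reaction is more uphill than the slight change that the forecaster expected. The way back has a reverse barrier of 55.3 kcal/mol in electronic energy at B3LYP-D3/TZVP in the gas phase (above the product as the data set optimised it on its own).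

The verdicts are taken item by item. On the height: the blind forecast of 46.0 kcal/mol for the barrier in electronic energy at B3LYP-D3/TZVP in the gas phase (above the reactant as the data set optimised it on its own) came out 16.9 kcal/mol too low. On the place of the saddle point between the two sides: the blind forecast that the transition state would be central holds: the saddle point is central. On the forming bond: the blind forecast of 2.15 Å for C9-C8 at the transition state came out 0.04 Å too short, which counts as a hit. On the breaking bond: the forecast of 2.05 Å for C5-C9 came out 0.05 Å too long, which counts as a hit.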